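`C[N+:2](=[CH2:1])[N-:5]C(=O)C(F)(F)F.Clc1cccc([C:9]#[CH:3])c1>>C[N:2]1[CH2:1][C:9](c2cccc(Cl)c2)=[CH:3][N:5]1C(=O)C(F)(F)F`

`COC(=O)[N-:5][N+:2](C)=[CH2:1].Clc1cccc([C:9]#[CH:3])c1>>COC(=O)[N:5]1[N:2](C)[CH2:1][C:9](c2cccc(Cl)c2)=[CH:3]1`

The two reactions drawn here belong to one class: read from left to right, each is a 1,3-dipolar cycloaddition of an azomethine imine to an alkyne.

The trifluoromethyl member and the methoxy member share the same alkyne and the same dipole skeleton. In the alkyne, the terminal carbon C3 carries hydrogen, and C9 carries a phenyl ring with chlorine meta to the triple bond. In the azomethine imine, N2 bears a methyl group, is double-bonded to the methylene carbon C1 and carries the formal positive charge. N5, singly bonded to N2, carries the formal negative charge and a carbonyl group. In both reactions, two bonds form: C1-C9 and N5-C3. No bond breaks as drawn. C1-N2 drops to a single bond, and C9-C3, triple in the alkyne, is a double bond in the product.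

The one change lies on the carbonyl carbon attached to N5: it bears a trifluoromethyl group in the trifluoromethyl member and a methoxy group in the methoxy member. This varied group stands on neither reacting atom, with the carbonyl carbon between it and N5.

Each product is a neutral five-membered ring with two adjacent nitrogens. Around the ring run N2, C1, C9, C3 and N5, with the methyl group on N2, the aryl group on C9 and the carbonyl group on N5.

The two barriers have the same kind of zero: the separated molecules; gaps of 1.0 kcal/mol or less are left uncalled; the energies at both levels rest on the geometries optimised at B3LYP-D3(BJ)/def2-SVP; every barrier below is an electronic energy in the gas phase.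

For the trifluoromethyl member the barrier at M06-2X/def2-TZVP is 13.8 kcal/mol, for the methoxy member it is 7.6 kcal/mol; the gap is 6.2 kcal/mol, and the lower barrier is the methoxy member's.

The trifluoromethyl member comes to a barrier of 12.7 kcal/mol at ωB97M-V/def2-TZVP, the methoxy member to one of 6.4 kcal/mol, a gap of 6.3 kcal/mol with the methoxy member as the lower.

The trifluoromethyl member's barrier moves by -1.1 kcal/mol from M06-2X/def2-TZVP to ωB97M-V/def2-TZVP, the methoxy member's by -1.2 kcal/mol; the methoxy member's barrier less the trifluoromethyl member's makes a gap of -6.2 kcal/mol before the change and of -6.3 kcal/mol after, a move of 0.1 kcal/mol.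

Taking the counted pairs of the class together, 158 pairs of 167 reactions, barriers move by 1.0 kcal/mol in the median, gaps by 0.2 kcal/mol, each taken without its sign; in eight of ten pairs the gap moves by 0.3 kcal/mol at most; of the 119 pairs whose gap is called at M06-2X/def2-TZVP, the order at ωB97M-V/def2-TZVP is the same in 119, the reverse in none and too close to call in none; this pair is among those counted.

For a further pair of this class, carry the gap over from M06-2X/def2-TZVP to ωB97M-V/def2-TZVP unchanged and allow 0.3 kcal/mol, which covers eight cases of ten; the barriers themselves move at least twice as far: 1.0 kcal/mol in the median against 0.2 kcal/mol; these numbers are on the change of level alone, not on how true either level is.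

Here the gap moves by 0.1 kcal/mol, which is within the allowance of 0.3 kcal/mol; the pair's order holds: the methoxy member has the lower barrier at M06-2X/def2-TZVP and at ωB97M-V/def2-TZVP.

How often such an estimate holds was counted on some computed cases of the class; for further cases it may hold less often.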